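`C[Se@@:3](=[O:1])[C:5]1([CH2:7]C#N)CCCCCC1`

What sits around the reacting atoms? Se3 carries a methyl group and the oxygen O1, and it is bonded to C5, a carbon of a seven-membered ring. C5 also bears the arm C7, and C7 carries the cyano group and H7. Written out, the step is `C[Se@@:3](=[O:1])[C:5]1([CH2:7]C#N)CCCCCC1>>C[Se:3][OH:1].N#C[CH:7]=[C:5]1CCCCCC1`.

As drawn, from left to right, this step is a selenoxide syn elimination.

Which bonds have to change? H7-O1 forms, H7-C7 breaks and C5-Se3 breaks, while C7-C5 rises to a double bond and Se3-O1 drops to a single bond.

What should the barrier be, judging from the structures alone? The forecaster reasoned that the cyano group on C7 would make H7 acidic and would spread the charge developing at C7. The forecaster judged that the C5-Se3 bond at the fully substituted C5 would be weak. It reasoned that both features should lower the barrier. And the energy of the whole step? The forecaster expected a conjugated C7-C5 double bond and a strong H7-O1 bond to outweigh the weak C5-Se3 bond. It reasoned that the step should therefore run downhill in electronic energy even though two molecules would form from one.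

A number needs its terms first. The setting, unless another is named: electronic energy, ωB97M-V/def2-TZVP//B3LYP-D3(BJ)/def2-SVP, the gas phase, with a barrier measured from the reactant at its lowest located minimum.

How high is the saddle point, then? The calculation arrives at a barrier of 17.9 kcal/mol above the reactant at its lowest located minimum, in electronic energy at ωB97M-V/def2-TZVP//B3LYP-D3(BJ)/def2-SVP in the gas phase. The blind forecast of 18.0 kcal/mol for the barrier in electronic energy above the reactant at its lowest located minimum at ωB97M-V/def2-TZVP//B3LYP-D3(BJ)/def2-SVP in the gas phase came out 0.1 kcal/mol too high, which counts as a hit.

What does the count give from the minimum at the reactant end of the path? That start yields a barrier of 17.9 kcal/mol above the minimum at the reactant end of the path, in electronic energy at ωB97M-V/def2-TZVP//B3LYP-D3(BJ)/def2-SVP in the gas phase.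

Does the height depend on the level used? One set of structures, the saddle point and the minima on both sides as optimised at B3LYP-D3(BJ)/def2-SVP, gives a barrier in electronic energy above the reactant at its lowest located minimum in the gas phase of 11.9 kcal/mol at B3LYP-D3(BJ)/def2-SVP, 14.5 kcal/mol at B3LYP-D3(BJ)/def2-TZVP, 16.4 kcal/mol at M06-2X/6-31G(d), 12.3 kcal/mol at PBE0-D3(BJ)/def2-SVP and 17.9 kcal/mol at ωB97M-V/def2-TZVP.

How far does each level stand from the one that made the geometries? With B3LYP-D3(BJ)/def2-SVP as the reference, B3LYP-D3(BJ)/def2-TZVP//B3LYP-D3(BJ)/def2-SVP gives a barrier, counted from the reactant at its lowest located minimum, that is 2.6 kcal/mol higher, in electronic energy in the gas phase. For the second alternative, with B3LYP-D3(BJ)/def2-SVP as the reference, M06-2X/6-31G(d)//B3LYP-D3(BJ)/def2-SVP gives a barrier, counted from the reactant at its lowest located minimum, that is 4.5 kcal/mol higher, in electronic energy in the gas phase. For the third, with B3LYP-D3(BJ)/def2-SVP as the reference, PBE0-D3(BJ)/def2-SVP//B3LYP-D3(BJ)/def2-SVP moves the barrier, counted from the reactant at its lowest located minimum, by no more than 0.4 kcal/mol, in electronic energy in the gas phase: the two values count as about the same.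

What of a continuum around the molecule? For the first solvent, the barrier, counted from the reactant at its lowest located minimum, moves by 0.8 kcal/mol on the way from the gas phase into a conductor-like polarizable continuum model of acetonitrile, at B3LYP-D3(BJ)/def2-SVP, in electronic energy: the two values count as about the same, and the barrier, counted from the reactant at its lowest located minimum, moves by 0.1 kcal/mol on the way from the gas phase into the SMD (solvation model based on density) continuum model of acetonitrile, at B3LYP-D3(BJ)/def2-SVP, in electronic energy: the two values count as about the same. For the second solvent, the barrier, counted from the reactant at its lowest located minimum, moves by 0.5 kcal/mol on the way from the gas phase into a conductor-like polarizable continuum model of toluene, at B3LYP-D3(BJ)/def2-SVP, in electronic energy: the two values count as about the same, and the barrier, counted from the reactant at its lowest located minimum, moves by 0.0 kcal/mol on the way from the gas phase into the SMD (solvation model based on density) continuum model of toluene, at B3LYP-D3(BJ)/def2-SVP, in electronic energy: the two values count as about the same.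

Where does the step lead? The path closes with a -8.5 kcal/mol reaction energy between the minima at the two ends of the path, in electronic energy at ωB97M-V/def2-TZVP//B3LYP-D3(BJ)/def2-SVP in the gas phase. The geometry's own level has a -12.2 kcal/mol reaction energy between the minima at the two ends of the path, in electronic energy at B3LYP-D3(BJ)/def2-SVP in the gas phase. The calculation also has a -2.4 kcal/mol reaction energy between the separate, relaxed molecules of the two sides, in electronic energy at ωB97M-V/def2-TZVP//B3LYP-D3(BJ)/def2-SVP in the gas phase. The blind forecast of -8.0 kcal/mol for the reaction energy in electronic energy between the separate, relaxed molecules of the two sides at ωB97M-V/def2-TZVP//B3LYP-D3(BJ)/def2-SVP in the gas phase came out 5.6 kcal/mol too low.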